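Notes for later, the step as drawn: `COC(=O)[N-:4]/[N+:8](C)=[N:1]/C.N#C[C:3](C#N)=[CH2:9]>>COC(=O)[N:4]1[N:8](C)[N:1](C)[C:3](C#N)(C#N)[CH2:9]1`.

Start with what sits on the reacting atoms. In `C/[N:1]=[N+:8](\C)[N-:4]C(=O)OC` there is an open chain of three nitrogens, N4, N8 and N1. N4 carries the methoxycarbonyl group and a formal minus charge. N8, in the middle of the chain, carries a methyl group and a formal plus charge, and it is double-bonded to N1. N1 carries the second methyl group. So each of the three nitrogens has exactly one substituent. The partner `[CH2:9]=[C:3](C#N)C#N` is a two-carbon alkene: C3 holds both cyano groups, and C9 is a methylene end with two hydrogens.

Which bonds must change? The product `COC(=O)[N:4]1[CH2:9][C:3](C#N)(C#N)[N:1](C)[N:8]1C` gives the pairing: N1 is joined to C3, the carbon with the two cyano groups, and N4 is joined to C9, the methylene end. So N1-C3 forms and N4-C9 forms, in the same step. N1-N8 drops to a single bond, and C3-C9 drops to a single bond. The product has a five-membered ring of three nitrogens and two carbons, running N4, N8, N1, C3, C9 and back to N4. As drawn, it carries no formal charges. In that ring, the methyl-bearing N1 is next to the carbon with the two cyano groups, and the nitrogen with the methoxycarbonyl group is next to the methylene.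

No structure was relaxed in a solvent: each number there rests on single points at the gas-phase geometries and is set against the gas phase; energies are electronic, at B3LYP-D3(BJ)/def2-SVP, the barrier counted from the complex of the two partners; 0.5 kcal/mol or less counts as about the same. The calculation gives a barrier of 2.8 kcal/mol in the gas phase. Through the step, C3 keeps both cyano groups and C9 keeps both hydrogens. The conductor-like model lowers the barrier by 2.2 kcal/mol in acetonitrile and lowers it by 1.1 kcal/mol in toluene. N8 keeps its methyl group and stands between N4 and N1 in the ring of the product. SMD lowers the barrier by 2.7 kcal/mol in acetonitrile and lowers it by 1.5 kcal/mol in toluene. Which of the two continuum models is used, the conductor-like one or SMD, moves the barrier by no more than 0.5 kcal/mol for either solvent. Charges are IAO charges. The labelled atoms are the three chain nitrogens N1, N8 and N4 and the two alkene carbons C3 and C9 as drawn; at them N1-C3 and N4-C9 form, and N1-N8 and C3-C9 drop to single bonds. The labelled atoms bear 0.13 e less charge, whatever its sign, at the transition state than at the reactant end of the path. In every 100 steps computed alike whose labelled atoms bear over 0.10 e less charge, signs aside, at the transition state, acetonitrile in the conductor-like model lowers the barrier in 31, raises it in 34 and leaves it about the same in 35: this step belongs to the 31 with the lower barrier; in SMD acetonitrile lowers this step's barrier.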